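What barrier does this step have, and what do I allow on a next step of its kind?

Begin with the groups on the reacting atoms, which you can read straight from the drawing: `C[N-:2][N+:5]#[C:8]c1ccccc1.CS[C:6]#[C:4]C>>CS[c:6]1[c:8](-c2ccccc2)[n:5][n:2](C)[c:4]1C`. The step drawn here, read from left to right, is a 1,3-dipolar cycloaddition of a nitrile imine to an alkyne.

Take the nitrile imine `C[N-:2][N+:5]#[C:8]c1ccccc1` from one end to the other. C8 carries a phenyl group and is joined by a triple bond to N5, which bears the formal positive charge. N5 is joined to N2, which bears the formal negative charge and a methyl group. The alkyne `C[C:4]#[C:6]SC` has its triple bond between C6 and C4. C6 carries a methylthio group, attached through sulfur, and C4 carries a methyl group, and neither alkyne carbon bears a hydrogen.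

Now join the two molecules as the labels direct. Two bonds form: C8-C6, between the phenyl-bearing carbon and the sulfur-bearing carbon, and N2-C4, between the methylated nitrogen and the methylated carbon. The triple bonds C8-N5 and C6-C4 of the reactants become bonds of a new five-membered ring in the product `CS[c:6]1[c:8](-c2ccccc2)[n:5][n:2](C)[c:4]1C`. In that ring C8 bears the phenyl group, C6 the methylthio group, C4 and N2 a methyl group each, and N5 carries no substituent. The formal charges on N2 and N5 are gone.

Gas phase, electronic energies, barriers from the complex of the two partners; the geometries come from B3LYP-D3(BJ)/def2-SVP. This step's barrier reads 11.0 kcal/mol at B3LYP-D3(BJ)/def2-SVP and 11.7 kcal/mol at B3LYP-D3(BJ)/def2-TZVP, a move by +0.7 kcal/mol. Computed alike, 121 steps of its class show a median move of +0.8 kcal/mol; eight of ten moves range from 0.0 kcal/mol to +1.2 kcal/mol: this step lies inside that span. For a next step computed alike expect the barrier at B3LYP-D3(BJ)/def2-TZVP within 0.8 kcal/mol of its barrier at B3LYP-D3(BJ)/def2-SVP plus the class's median: eight of ten or more of the counted steps lay inside. With nothing added this step's barriers at B3LYP-D3(BJ)/def2-SVP and at B3LYP-D3(BJ)/def2-TZVP lie 0.7 kcal/mol apart; the sum with the median, 11.8 kcal/mol, is 0.1 kcal/mol off, within the allowance. This step belongs to the 121 steps counted.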